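`C1COC([C:9](C2OCCO2)=[CH:3][CH2:5][N:6]=[N+:7]=[N-:1])O1>>C1COC([C:9](C2OCCO2)([N:1]=[N+:7]=[N-:6])[CH:3]=[CH2:5])O1`

`COC[C:9](COC)=[CH:3][CH2:5][N:6]=[N+:7]=[N-:1]>>COC[C:9](COC)([CH:3]=[CH2:5])[N:1]=[N+:7]=[N-:6]`

Each of the two reactions drawn here, read from left to right, is a [3,3]-sigmatropic shift of an allylic azide (Winstein rearrangement).

The 1,3-dioxolan-2-yl member carries two 1,3-dioxolan-2-yl groups on C9 where the methoxymethyl member carries two methoxymethyl groups, and that is the single change between the two structures. Each 1,3-dioxolan-2-yl group is a saturated five-membered ring of three carbons and two oxygens, attached through the carbon that lies between the two oxygens. Each methoxymethyl group is an open chain, attached through a methylene carbon that bears a methoxy group. The rest of the reactant is the same in both members. C9 is doubly bonded to C3, C3 carries one hydrogen, and C5 is a methylene carbon bearing the azide chain N6, N7, N1, with N1 at its free end. In both reactions N1-C9 forms and N6-C5 breaks, while C3-C9 drops to a single bond and C5-C3 rises to a double bond. The changed groups therefore sit directly on C9, an atom that acquires a new bond in the reaction. Each product has C9 as a saturated carbon with no hydrogen, bearing its two original groups, the azide chain through N1, and a vinyl group made up of C3 and C5. N6 is now the free end of the azide chain, and C5 is a terminal methylene.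

Electronic energy and the gas phase hold for every barrier here; a barrier means, for both members, the height above the reactant at its lowest located minimum; gaps of 1.0 kcal/mol or less are left uncalled; no structure is optimised anew for either level: the geometries are those of B3LYP-D3(BJ)/def2-SVP.

The 1,3-dioxolan-2-yl member's barrier stands at 24.6 kcal/mol and the methoxymethyl member's at 24.3 kcal/mol at B3LYP-D3(BJ)/def2-SVP; the gap, 0.3 kcal/mol, is too close to call.

The 1,3-dioxolan-2-yl member comes to a barrier of 23.2 kcal/mol at B3LYP-D3(BJ)/def2-TZVP, the methoxymethyl member to one of 21.8 kcal/mol; between the two lies a gap of 1.4 kcal/mol, the methoxymethyl member being the lower.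

Set against B3LYP-D3(BJ)/def2-SVP, B3LYP-D3(BJ)/def2-TZVP moves the 1,3-dioxolan-2-yl member's barrier by -1.4 kcal/mol and the methoxymethyl member's by -2.5 kcal/mol; with its sign, as the methoxymethyl member's barrier less the 1,3-dioxolan-2-yl member's, the gap reads -0.3 kcal/mol and then -1.4 kcal/mol: a move of 1.1 kcal/mol.

Over 106 counted pairs, made of 82 reactions of this class, the median size of a barrier's move is 2.3 kcal/mol, that of a gap's move 0.4 kcal/mol; 0.9 kcal/mol or less holds for eight of ten gaps; the order that is called at B3LYP-D3(BJ)/def2-SVP, in 92 pairs, stands at B3LYP-D3(BJ)/def2-TZVP in 86, is turned round in none and is too close to call in 6; the count holds this pair too.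

With a further pair of the class in view, the gap at B3LYP-D3(BJ)/def2-TZVP is estimated as the gap at B3LYP-D3(BJ)/def2-SVP, plus or minus 0.9 kcal/mol in eight cases of ten; against a gap's 0.4 kcal/mol, a barrier's own median move is 2.3 kcal/mol: twice as much or more; how true either level is lies outside these numbers.

The gap of this pair moves by 1.1 kcal/mol, which lies beyond the 0.9 kcal/mol of eight in ten; at B3LYP-D3(BJ)/def2-SVP the two are too close to call; at B3LYP-D3(BJ)/def2-TZVP the methoxymethyl member has the lower barrier.

How often such an estimate holds was counted on some computed cases of the class; for further cases it may hold less often.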